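Let me begin with what the forecaster could see, and what not. It had the reactant `C[C:7](CO[CH:3]=[O:9])([C:1]#N)[CH3:5]`, the product `C[C:7](CO[CH:3]([OH:9])[C:1]#N)=[CH2:5]`, the bonds that change, the level and the medium. It had no number of the calculation.

What do you read off the structures yourself? In the reactant the cyano carbon C1 sits on the quaternary carbon C7, and C7 also bears the methyl carbon C5 with its hydrogen H5. The formyl carbon C3 is double-bonded to O9. In the product C1 is bonded to C3, the former H5 is bonded to O9, and C7 and C5 are the two carbons of a terminal double bond. So C3-C1 forms and O9-H5 forms, while C7-C1 breaks and C5-H5 breaks. C7-C5 rises to a double bond, and C3-O9 drops to a single bond. Count the reacting atoms and you find a ring of six.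

Now the forecast. The forecaster reasoned that the bond from the quaternary carbon to the cyano carbon should be strong. It thought the cyano group would migrate poorly, since it would have no lone pair placed to bridge. The forecaster judged the hydrogen transfer from the methyl group to be unassisted, and it expected nothing in the molecule to ease the demand on the quaternary carbon. From these reasons the forecaster concluded that the barrier would be costly. The forecaster expected the product to lie above the reactant in energy. It reasoned that C7-C1 should therefore be stretched a good deal and that the hydrogen should sit close to the oxygen. Its word for the transition state was central.

What does the saddle point look like? The calculation gives C3-C1 at 1.66 Å and O9-H5 at 1.59 Å and C7-C1 at 2.17 Å and C5-H5 at 1.17 Å at the transition state. To ask how far each bond has come you need a convention: bond orders are Wiberg bond orders in the IAO basis and charges are IAO charges, at B3LYP-D3(BJ)/def2-SVP on the data set's geometries. On the two bonds to the cyano carbon: C7-C1 has made 75% of its change in bond order at the transition state, and C3-C1 has made 74% of its change in bond order. On the two bonds to the hydrogen: C5-H5 has made 27% of its change in bond order, and O9-H5 has made 22% of its change in bond order. Over all four, the four forming and breaking bonds have made 50% of their change in bond order on average, and the calculation gives a synchronicity of 0.66 at the transition state.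

How high is the barrier? A word on conventions comes before any energy: unless something else is named, an energy here is an electronic energy at B3LYP-D3/TZVP in the gas phase, and a barrier is counted from the reactant as the data set optimised it on its own. The RGD1 data set gives the energies, at B3LYP-D3/TZVP; ours, on the set's geometries, are the bond orders and charges, at B3LYP-D3(BJ)/def2-SVP; the set assigned the saddle point to this reaction with a trained classifier, and it reports no path followed from it at a DFT level. The calculation gives a barrier of 87.9 kcal/mol in electronic energy at B3LYP-D3/TZVP in the gas phase (above the reactant as the data set optimised it on its own). For the two sides it gives a reaction energy in electronic energy at B3LYP-D3/TZVP in the gas phase (between the molecules of the two sides, each as the data set optimised it on its own) that comes to 30.3 kcal/mol. For the way back it gives a reverse barrier of 57.6 kcal/mol in electronic energy at B3LYP-D3/TZVP in the gas phase (above the product as the data set optimised it on its own).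

Now take the verdicts one at a time. On the barrier: the blind forecast of 52.0 kcal/mol for the barrier in electronic energy at B3LYP-D3/TZVP in the gas phase (above the reactant as the data set optimised it on its own) was 35.9 kcal/mol too low. On the breaking carbon-carbon bond: the blind forecast of 2.15 Å for C7-C1 at the transition state was 0.02 Å too short, which counts as a hit. On the new bond to hydrogen: the forecast of 1.25 Å for O9-H5 was 0.34 Å too short. On the position of the saddle point: the blind forecast that the transition state would be central holds: the transition state is central.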